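`C[Si](C)(C)[CH:4]=[N+:9]=[N-:2].FC(F)[C:8]#[CH:5]>>C[Si](C)(C)[C@@H:4]1[N:9]=[N:2][CH:5]=[C:8]1C(F)F`

`C[Si](C)(C)[CH:4]=[N+:9]=[N-:2].N#CC[C:8]#[CH:5]>>C[Si](C)(C)[C@@H:4]1[N:9]=[N:2][CH:5]=[C:8]1CC#N`

As drawn, from left to right, either reaction is a 1,3-dipolar cycloaddition of a diazo compound to an alkyne.

The difluoromethyl member and the cyanomethyl member differ in one group, the substituent on C8 of the terminal alkyne; the diazo partner is the same in both. That partner is trimethylsilyldiazomethane: C4 carries a hydrogen and the trimethylsilyl group and is doubly bonded to N9, which bears the positive formal charge, while N2 at the end of the chain bears the negative one. In the alkyne, C8 is triply bonded to C5, and C5 carries a hydrogen. In both reactions two bonds form, C4-C8 and N2-C5, and none breaks. C4-N9 drops to a single bond, and C8-C5, a triple bond in the alkyne, drops to a double bond. The changed group sits directly on C8, so it stands on an atom of the new bond C4-C8: in the difluoromethyl member it is a carbon with two fluorines and one hydrogen, in the cyanomethyl member a methylene carrying a cyano group. Each product is a neutral five-membered ring of C4, N9, N2, C5 and C8. N9 and N2 are joined by a double bond, and so are C5 and C8. C4 is a saturated ring carbon holding the hydrogen and the trimethylsilyl group, drawn as one stereoisomer, and the varied group remains on C8.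

The numbers compared are electronic energies in the gas phase; two barriers that lie 1.0 kcal/mol or less apart count as too close to call; both levels use one set of geometries, optimised at B3LYP-D3(BJ)/def2-SVP; both members' barriers are counted from the separated molecules.

At M06-2X/def2-TZVP the barrier is 13.2 kcal/mol for the difluoromethyl member and 17.2 kcal/mol for the cyanomethyl member: the difluoromethyl member has the lower barrier, by 4.0 kcal/mol.

The barriers at ωB97M-V/def2-TZVP are 11.8 kcal/mol for the difluoromethyl member and 15.7 kcal/mol for the cyanomethyl member; the gap is 3.9 kcal/mol, and the lower barrier is the difluoromethyl member's.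

The difluoromethyl member's barrier moves by -1.4 kcal/mol from M06-2X/def2-TZVP to ωB97M-V/def2-TZVP, the cyanomethyl member's by -1.5 kcal/mol; taken as the cyanomethyl member's barrier less the difluoromethyl member's, the gap is +4.0 kcal/mol at M06-2X/def2-TZVP and +3.9 kcal/mol at ωB97M-V/def2-TZVP, a move of 0.1 kcal/mol.

Among 329 counted pairs that 315 reactions of the class form, a single barrier moves by a median of 1.7 kcal/mol, the gap of a pair by a median of 0.2 kcal/mol, signs left aside; eight of ten gaps stay within 0.5 kcal/mol; of the 252 pairs whose gap is called at M06-2X/def2-TZVP, the order at ωB97M-V/def2-TZVP is the same in 239, the reverse in none and too close to call in 13; the count takes in this pair too.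

When a further pair of the class is taken up, carry the gap over from M06-2X/def2-TZVP to ωB97M-V/def2-TZVP unchanged and allow 0.5 kcal/mol, which covers eight cases of ten; against a gap's 0.2 kcal/mol, a barrier's own median move is 1.7 kcal/mol: twice as much or more; these numbers leave aside how near either level comes to the truth.

This pair's own move of the gap, 0.1 kcal/mol, lies within the 0.5 kcal/mol that covers eight cases of ten; the difluoromethyl member has the lower barrier at M06-2X/def2-TZVP and at ωB97M-V/def2-TZVP alike: the order holds.

How often such an estimate holds was counted on some computed cases of the class; for further cases it may hold less often.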